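`[H]/N=C(/C[C-:9]=[NH2+:3])C(C)=O.O=[CH2:5]`

Three atoms carry this whole step, and they close a ring: C9, C5 and H5. Before any number is worth asking for, the structures have to be read. The one reactant is `[H]/N=C(/C[C-:9]=[NH2+:3])C(C)=O`, in which C9 bears a formal negative charge and is drawn with a double bond to N3, a nitrogen with a formal positive charge and two hydrogens. The other reactant is `O=[CH2:5]`, where C5 is the carbonyl carbon and H5 is a hydrogen on it. The product is `[H]/N=C(/C[CH:9]([CH:5]=O)[NH2:3])C(C)=O`. In it C9 holds the former H5 and also C5, and C5 still has its oxygen and its other hydrogen.

What has to happen can be read off directly. C9-H5 forms. C9-C5 forms. C5-H5 breaks. The drawn double bond C9-N3 drops to a single bond, and N3 ends as a plain amino group. So C9 takes up both pieces of one carbon-hydrogen bond of the small partner, and the three-membered ring of reacting atoms is nothing other than that bond and the carbon it meets.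

That much is bookkeeping. What remains open? Where along the path does the transition state lie? How high is it? Do the two new bonds at C9 close as one event, or is there a sequence? And how complete is the carbon-carbon bond near the product end of the path?

To talk about bonds in the making, a measure is needed: the bond orders are of Wiberg's kind, in the IAO basis and the charges are IAO charges. To talk about heights, a convention is needed as well: the level is B3LYP-D3(BJ)/def2-SVP in the gas phase and the energies are given in electronic energy, unless something else is named; a barrier is counted from the complex of the two partners.

The place to look is the top of the path, with an eye on the hydrogen between its two carbons and on the distance across the ring. The calculation gives that at 45% of the stretch of the path in which the bonds change the electronic energy at B3LYP-D3(BJ)/def2-SVP in the gas phase is 23.5 kcal/mol above the complex of the two partners, with C9-H5 at 1.21 Å (bond order 0.65), C9-C5 at 2.38 Å (0.37), C5-H5 at 1.54 Å (0.27). As for the location of the saddle point, the transition state comes at 45% of the stretch of the path in which the bonds change.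

How trustworthy is the height? One functional is one opinion, so a second is worth having beside it. On the geometry's own method the calculation gives a 23.5 kcal/mol barrier in electronic energy above the complex of the two partners at B3LYP-D3(BJ)/def2-SVP in the gas phase. With the energy taken again on the same geometries, it gives a 29.5 kcal/mol barrier in electronic energy above the complex of the two partners at ωB97M-V/def2-TZVP//B3LYP-D3(BJ)/def2-SVP in the gas phase.

Now the question of sequence at C9, which the drawn arrows leave open. According to the calculation, along the path C9-C5 lags behind C9-H5. The bond that is given up can be put to the same test against the carbon-carbon bond: along the path C5-H5 changes before C9-C5.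

What is left is the product end. The thing to inspect there is the ring's third side, C9-C5, along with the hydrogen's distance from the carbon it came from. The calculation gives that at 97% of the stretch of the path in which the bonds change the electronic energy at B3LYP-D3(BJ)/def2-SVP in the gas phase is -25.3 kcal/mol above the complex of the two partners, with C9-H5 at 1.10 Å (bond order 0.94), C9-C5 at 1.93 Å (0.75), C5-H5 at 2.48 Å (0.00).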